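Take the groups on the reacting atoms in `COC/[CH:7]=[CH:9]/[CH:1]=[CH2:8].CCC[CH:4]=[O:6]>>CCC[C@H:4]1[C@@H:7](COC)[CH:9]=[CH:1][CH2:8][O:6]1`. C7 carries a methoxymethyl group, and C8 is a bare methylene end. C4 carries a propyl chain, and its double bond goes to O6. Which bonds must change? C7-C4 forms and C8-O6 forms. C4-O6 drops to a single bond, C7-C9 and C1-C8 each drop to a single bond, and C9-C1 rises to a double bond. The product is a six-membered ring holding one oxygen.

As drawn, from left to right, this step is a hetero-Diels-Alder reaction of a diene with a heterodienophile.

How high would you put the barrier from these structures alone? The forecaster judged the groups on both partners to be weak in electronic terms. It reasoned that the ether donated only mildly through its alkyl carbon, and it thought the plain propyl chain offered no withdrawing effect. The forecaster reasoned that a strong carbonyl pi bond and a modest orbital match would make the aldehyde a poor dienophile. It expected a barrier above that of an activated alkene partner. And the energy released? The forecaster argued that two pi bonds would give way to two sigma bonds. It reasoned that the carbonyl pi bond given up was strong, so the release should be smaller than for an all-carbon partner.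

Now you need a convention: what follows is electronic energy at ωB97M-V/def2-TZVP on geometries from B3LYP-D3(BJ)/def2-SVP in the gas phase, with each barrier counted from the separated molecules, wherever nothing else is named. For this step the calculation gives a barrier of 26.5 kcal/mol at ωB97M-V/def2-TZVP//B3LYP-D3(BJ)/def2-SVP in the gas phase, in electronic energy, above the separated molecules. The blind forecast of 27.0 kcal/mol for the barrier in electronic energy above the separated molecules at ωB97M-V/def2-TZVP//B3LYP-D3(BJ)/def2-SVP in the gas phase came out 0.5 kcal/mol too high, which counts as a hit.

What happens when you change the level? Level after level on the same structures (the saddle point and the minima on both sides, from B3LYP-D3(BJ)/def2-SVP), the barrier in electronic energy above the separated molecules in the gas phase reads 21.0 kcal/mol at B3LYP-D3(BJ)/def2-SVP, 25.4 kcal/mol at M06-2X/6-311+G(d,p), 22.6 kcal/mol at M06-2X/6-31G(d) and 26.5 kcal/mol at ωB97M-V/def2-TZVP. Take the shifts one at a time. From B3LYP-D3(BJ)/def2-SVP to M06-2X/6-31G(d)//B3LYP-D3(BJ)/def2-SVP the barrier, counted from the separated molecules, rises by 1.6 kcal/mol; both barriers are in electronic energy in the gas phase. And the other one? From B3LYP-D3(BJ)/def2-SVP to M06-2X/6-311+G(d,p)//B3LYP-D3(BJ)/def2-SVP the barrier, counted from the separated molecules, rises by 4.4 kcal/mol; both barriers are in electronic energy in the gas phase.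

Where does the step lead? The path ends with a -21.7 kcal/mol reaction energy at ωB97M-V/def2-TZVP//B3LYP-D3(BJ)/def2-SVP in the gas phase, in electronic energy, between the minima at the two ends of the path. The same path shows a -19.6 kcal/mol reaction energy at B3LYP-D3(BJ)/def2-SVP in the gas phase, in electronic energy, between the minima at the two ends of the path. Next comes a -26.4 kcal/mol reaction energy at ωB97M-V/def2-TZVP//B3LYP-D3(BJ)/def2-SVP in the gas phase, in electronic energy, between the separate, relaxed molecules of the two sides. The blind forecast of -21.0 kcal/mol for the reaction energy in electronic energy between the separate, relaxed molecules of the two sides at ωB97M-V/def2-TZVP//B3LYP-D3(BJ)/def2-SVP in the gas phase came out 5.4 kcal/mol too high.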